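`C/[CH:8]=[CH:10]/[CH:5]=[CH:3]\[CH:7]=[CH:6]/[CH3:9]>>C[CH2:8]/[CH:10]=[CH:5]\[CH:3]=[CH:7]/[CH:6]=[CH2:9]`

`CO/[CH:8]=[CH:10]/[CH:5]=[CH:3]\[CH:7]=[CH:6]/[CH3:9]>>CO[CH2:8]/[CH:10]=[CH:5]\[CH:3]=[CH:7]/[CH:6]=[CH2:9]`

Read from left to right, both reactions drawn here are of one class: each is a [1,7]-sigmatropic hydrogen shift.

The single change between the two: C8 carries a methyl group in the methyl member and a methoxy group, bound through its oxygen, in the methoxy member. The rest of the drawing is identical. Each reactant is an open carbon chain with three double bonds alternating with single bonds: C10-C8, C3-C5 and C6-C7 are the double ones. At the far end of the chain stands C9, a methyl carbon carrying H9. In both reactions H9-C9 breaks and H9-C8 forms. C9-C6, C7-C3 and C5-C10 each rise to a double bond; C6-C7, C3-C5 and C10-C8 each drop to a single bond. The changed group stands directly on a reacting atom, the carbon that receives H9. Each product is again an open chain with three double bonds, now with a methylene end at C9 and a saturated C8 carrying the group, the former H9 and its own hydrogen.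

Each structure is the one optimised in the gas phase, with the solvent model added by a single-point calculation; two barriers that lie 1.0 kcal/mol or less apart count as too close to call; both members' barriers are counted from the reactant at its lowest located minimum; every barrier below is an electronic energy at B3LYP-D3(BJ)/def2-SVP.

For the methyl member the barrier in the gas phase is 24.5 kcal/mol, for the methoxy member it is 27.9 kcal/mol, a gap of 3.4 kcal/mol with the methyl member as the lower.

The barriers in a conductor-like polarizable continuum model of acetonitrile are 25.3 kcal/mol for the methyl member and 28.7 kcal/mol for the methoxy member: the methyl member has the lower barrier, by 3.4 kcal/mol.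

Between the gas phase and the conductor-like model of acetonitrile the two barriers move by +0.8 kcal/mol (the methyl member) and +0.8 kcal/mol (the methoxy member): taken as the methoxy member's barrier less the methyl member's, the gap is +3.4 kcal/mol before the change and after, the same to the tenth.

Taking the counted pairs of the class together, 169 pairs of 71 reactions, a single barrier moves by a median of 0.6 kcal/mol, the gap of a pair by a median of 0.1 kcal/mol, signs left aside; eight of ten gaps stay within 0.5 kcal/mol; taken over the 106 pairs whose gap is called in the gas phase: the same order in the conductor-like model of acetonitrile in 99, the other order in none, too close to call in 7; this pair is one of those counted.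

If a further pair of this class is in question, carry the gap over from the gas phase to the conductor-like model of acetonitrile unchanged and allow 0.5 kcal/mol, which covers eight cases of ten; a single barrier is another matter: its median move, 0.6 kcal/mol, is at least twice the gap's, 0.1 kcal/mol; these numbers are on the change of medium alone, not on how true the continuum model is.

Here the gap moves by 0.0 kcal/mol, which is within the allowance of 0.5 kcal/mol; the methyl member has the lower barrier in the gas phase and in the conductor-like model of acetonitrile alike: the order holds.

How often such an estimate holds was counted on some computed cases of the class; for further cases it may hold less often.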